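`CC[C@@H:3](C(C)C)[C:8](=O)[N:4]=[N+:6]=[N-:9]>>CC[C@@H:3](C(C)C)[N:4]=[C:8]=O.[N:6]#[N:9]`

`CC[C@H:3](COC(C)=O)[C:8](=O)[N:4]=[N+:6]=[N-:9]>>CC[C@H:3](COC(C)=O)[N:4]=[C:8]=O.[N:6]#[N:9]`

Taken from left to right as drawn, the one reaction is a Curtius rearrangement and so is the other.

One group separates the two structures: the isopropyl member carries an isopropyl group on C3, where the acetoxymethyl member carries an acetoxymethyl group, a methylene carbon bearing the oxygen of an acetate ester. On the left-hand side of each reaction stands one molecule, an acyl azide: C3 is bonded to the carbonyl carbon C8, and C8 to the azide chain of N4, N6 and N9. On the right-hand side stand two molecules. One is an isocyanate, in which C3 bears N4, N4 is doubly bonded to C8, and C8 is doubly bonded to its oxygen. The other is molecular nitrogen, made up of N6 and N9. In both members C3-N4 forms, a bond absent on the left-hand side. C3-C8 breaks, and N4-N6 breaks. C8-N4 rises to a double bond, and N6-N9, drawn double on the left-hand side, is triple on the right-hand side. The changed group stands on C3 on both sides of each reaction, directly on an atom whose bonds change.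

At neither level is a structure relaxed again: reactants and products stand as optimised at B3LYP-D3(BJ)/def2-SVP; lower means further towards the negative; at 1.0 kcal/mol or less apart, two reaction energies are too close to call; the four reaction energies are electronic energies, computed for the gas phase; for both members the reaction energy is taken between the separate, relaxed molecules of the two sides, right-hand side less left-hand side. The isopropyl member's reaction energy at B3LYP/def2-SVP amounts to -48.6 kcal/mol, the acetoxymethyl member's to -49.7 kcal/mol: a difference of 1.1 kcal/mol, and the acetoxymethyl member lies lower. The reaction energies at B3LYP-D3(BJ)/def2-SVP are -45.5 kcal/mol (the isopropyl member) and -45.4 kcal/mol (the acetoxymethyl member); with a difference of 0.1 kcal/mol no lower member is named. Subtracting the isopropyl member's reaction energy from the acetoxymethyl member's gives the energy of a formal exchange: the acetoxymethyl member's reaction forwards, the isopropyl member's backwards. Between B3LYP/def2-SVP and B3LYP-D3(BJ)/def2-SVP the shifts in reaction energy are +3.1 kcal/mol for the isopropyl member, +4.3 kcal/mol for the acetoxymethyl member; the difference was -1.1 kcal/mol and becomes +0.1 kcal/mol: a change of 1.2 kcal/mol. For this class the count runs over 297 pairs, which draw on 203 reactions: the median shift of a reaction energy is 3.1 kcal/mol in size, the median change of a difference 0.3 kcal/mol; eight in ten differences change by 1.0 kcal/mol or less; a lower member can be named at B3LYP/def2-SVP in 145 pairs: at B3LYP-D3(BJ)/def2-SVP the same member is lower in 126, the other in none, and the call is too close in 19; that count includes this pair. If the pair is a new one of this class, carry the difference at B3LYP/def2-SVP over unchanged; eight times out of ten the difference at B3LYP-D3(BJ)/def2-SVP lies within 1.0 kcal/mol of that; the lower member stays the lower in 126 of 145 pairs that can be ranked; single reaction energies are shifted at least twice as much, 3.1 kcal/mol against 0.3 kcal/mol in the median; whether either level is right in itself, these counts do not say. The rule, applied to this pair, misses by 1.2 kcal/mol, outside the 1.0 kcal/mol allowed; and a ranking is possible at B3LYP/def2-SVP (the acetoxymethyl member lower) but not at B3LYP-D3(BJ)/def2-SVP.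

How often such an estimate holds was counted on some computed cases of the class; for further cases it may hold less often.

On the same geometries the more reliable ωB97M-V/def2-TZVP gives reaction energies of -54.4 kcal/mol for the isopropyl member and -54.2 kcal/mol for the acetoxymethyl member.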